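Which bonds change in `CC[C@H:6]1[O:1][C:2](=O)[C:3]1(C)C>>CC[CH:6]=[C:3](C)C.O=[C:2]=[O:1]`, how high is the barrier of this step, and what margin belongs to a further reaction of the class?

C6 carries an ethyl group and one hydrogen and is a stereocentre; C3, its neighbour in the ring, carries two methyl groups and no hydrogen; C2, between C3 and O1, carries the carbonyl oxygen. The step drawn here, read from left to right, is a loss of carbon dioxide from a beta-lactone ([2+2] cycloreversion to an alkene).

The reactant `CC[C@H:6]1[O:1][C:2](=O)[C:3]1(C)C` holds one ring of four atoms. Going round it, C6 is bonded to O1, O1 to C2, C2 to C3, and C3 back to C6. O1, C2 and the carbonyl oxygen make up the ester group of the ring, and C3 and C6 are its two saturated carbons. One molecule enters the step and two leave it.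

Two ring bonds break: C3-C2 and C6-O1. These two bonds share no atom, so the ring opens into two separate molecules. C3-C6 rises to a double bond, which gives the alkene `CC[CH:6]=[C:3](C)C`: C6 now bears the ethyl group and its hydrogen, and C3 bears its two methyl groups. O1-C2 rises to a double bond, which gives `O=[C:2]=[O:1]`: C2 now bears two double bonds to oxygen, one to O1 and one to the former carbonyl oxygen. The stereocentre at C6 is present in the reactant and absent from the alkene. Every hydrogen stays on the carbon that holds it in the reactant, and the ethyl and methyl groups have no bond among those that change.

Both barriers count from the reactant at its lowest located minimum, at B3LYP-D3(BJ)/def2-SVP in the gas phase, with geometries and harmonic frequencies of that level; in this class one molecule passes through the saddle point.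

Zero-point energy is what a molecule's vibrations keep at absolute zero; a barrier takes in its change from starting point to saddle point.

The barrier goes from 35.7 kcal/mol in electronic energy to 32.9 kcal/mol with zero-point energy: by -2.8 kcal/mol.

Four in five of 170 counted reactions of the class show a correction from -2.8 kcal/mol to -2.0 kcal/mol, median -2.4 kcal/mol.

For a further reaction of the class: its electronic barrier less 2.4 kcal/mol, margin 0.4 kcal/mol: enough in at least four of five counted reactions.

Here: 35.7 kcal/mol less 2.4 kcal/mol leaves 33.3 kcal/mol, against 32.9 kcal/mol computed: 0.4 kcal/mol apart, inside the margin.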